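What can be read off the drawing alone? The reactant `C[C:1](=[CH:4]\O)/[CH:6]=[C:5](\C)N` is a chain of four reacting carbons, C4, C1, C6 and C5. C4 at one end carries a hydroxy group and a hydrogen. C5 at the other end carries an amino group and a methyl group. C1 bears a methyl group, and C6 bears only a hydrogen. In the product `C[C:1]1=[CH:6][C:5](C)(N)[CH:4]1O` the two ends are joined, so a ring of four atoms has closed. C5-C4 forms. C5-C6 drops to a single bond, C1-C4 drops to a single bond, and C1-C6 rises to a double bond.

What would one expect without a calculation? The forecaster reasoned that the one new bond and the shift of the double bonds would go in concert, so that it expected a single continuous passage with no intermediate. The forecaster argued that both chain ends carry electron-donating groups, and that these should repel each other where the new bond grows. It reasoned that trading a conjugated chain for a small ring with a quaternary C5 should cost energy, and that this cost should push the saddle point toward the product side. The forecaster judged that closures of this kind should have high barriers, and that the polarizable ends might take a little off.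

What has to be fixed ahead of any number? On the conventions, energies are given in electronic energy at B3LYP-D3(BJ)/def2-SVP in the gas phase, unless something else is named, and a barrier is counted from the minimum at the reactant end of the path. Likewise, charges are IAO charges and bond orders are Wiberg bond orders in the IAO basis.

Now the walk from the reactant end, with an eye on the gap between the chain ends C4 and C5. In the calculation, 26% into the stretch of the path in which the bonds change, the electronic energy at B3LYP-D3(BJ)/def2-SVP in the gas phase stands at 26.6 kcal/mol above the minimum at the reactant end of the path; C5-C4 is 2.43 Å long (bond order 0.17).

Where is the top? The calculation gives a barrier of 33.6 kcal/mol in electronic energy above the minimum at the reactant end of the path at B3LYP-D3(BJ)/def2-SVP in the gas phase. Does a second functional with another basis set move it? On the same geometries the calculation gives a barrier of 33.9 kcal/mol in electronic energy above the minimum at the reactant end of the path at ωB97M-V/def2-TZVP//B3LYP-D3(BJ)/def2-SVP in the gas phase. On the height, the blind forecast of 38.0 kcal/mol for the barrier in electronic energy above the minimum at the reactant end of the path at B3LYP-D3(BJ)/def2-SVP in the gas phase came out 4.4 kcal/mol too high.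

How far along does this top sit? By the calculation, the transition state lies at 52% of the stretch of the path in which the bonds change. On that question, the blind forecast that the transition state would be late does not hold: judged by how far the bond changes have come, the transition state is central.

What does the new bond look like on the product side of the top? There, 76% into the stretch of the path in which the bonds change, the electronic energy at B3LYP-D3(BJ)/def2-SVP in the gas phase stands at 27.3 kcal/mol above the minimum at the reactant end of the path; C5-C4 is 1.85 Å long (bond order 0.73).

Does the passage show any break between separate phases of bond change? On the course of the path, the blind forecast that the path would run in one stage holds: along the path the bonds change in one stage.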